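`N#C[C:8]#[N+:5][O-:6].FC(F)(F)[C:2](c1ccco1)=[O:7]`

C8-O7 and O6-C2 are the two bonds that have to be made in `N#C[C:8]#[N+:5][O-:6].FC(F)(F)[C:2](c1ccco1)=[O:7]>>N#C[C:8]1=[N:5][O:6][C@:2](c2ccco2)(C(F)(F)F)[O:7]1`, and no bond has to break outright. C8-N5 drops to a double bond. O7-C2 drops to a single bond. Trust nothing beyond that drawing yet, and check each atom's neighbours on both sides of the arrow.

On the left, C8 carries the cyano group and is joined to N5, and N5 is joined to O6. N5 bears the formal positive charge and O6 the formal negative one. In the other partner, C2 carries a trifluoromethyl group and a furan ring, and O7 is the carbonyl oxygen on C2. On the right of the arrow, a five-membered ring runs through C8, N5, O6, C2 and O7. The cyano group is still on C8, and the trifluoromethyl group and the furan ring are still on C2. C2 now holds two ring oxygens, O6 and O7, and C8 holds O7 and N5.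

As drawn, from left to right, this step is a 1,3-dipolar cycloaddition of a nitrile oxide to a carbonyl group.

Any number deserves a question about what it stands on. The level is B3LYP-D3(BJ)/def2-SVP in the gas phase, the energies are given in electronic energy and a barrier is counted from the complex of the two partners, unless something else is named. The bond orders are of Wiberg's kind, in the IAO basis and the charges are IAO charges.

How long are C8-O7 and O6-C2 near the start of the stretch, and at what energy? The point at 4% of the stretch of the path in which the bonds change has an electronic energy at B3LYP-D3(BJ)/def2-SVP in the gas phase of 11.1 kcal/mol above the complex of the two partners, with 2.27 Å for C8-O7 (bond order 0.06), 2.50 Å for O6-C2 (0.06).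

Where on the stretch does the transition state lie? The transition state is reached at 36% of the stretch of the path in which the bonds change.

How high does the path stand at that spot? The calculation finds a barrier of 19.9 kcal/mol at B3LYP-D3(BJ)/def2-SVP in the gas phase, in electronic energy, above the complex of the two partners. Beside it stands a barrier of 20.6 kcal/mol at ωB97M-V/def2-TZVP//B3LYP-D3(BJ)/def2-SVP in the gas phase, in electronic energy, above the complex of the two partners.

Early or late, judged by the bond orders? Early or late is judged here by the bond orders: on average the two forming bonds have come 31% of their way at the transition state (early under 40%, late over 60%), which makes it early; the place on the way, in per cent of the stretch, is a second measure. The path runs in one stage.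

Now C8, O7, O6 and C2 again: what lengths and bond orders stand between those atoms at the next point worth checking? The point at 49% of the stretch of the path in which the bonds change has an electronic energy at B3LYP-D3(BJ)/def2-SVP in the gas phase of 16.4 kcal/mol above the complex of the two partners, with 1.69 Å for C8-O7 (bond order 0.62), 2.16 Å for O6-C2 (0.34).

The path goes on beyond the point at 49% of that stretch: the energy there is still 30.7 kcal/mol above the minimum at the product end of the path. The whole path has a reaction energy of -14.3 kcal/mol at B3LYP-D3(BJ)/def2-SVP in the gas phase, in electronic energy, between the minima at the two ends of the path. This step's reaction energy is better taken from ωB97M-V/def2-TZVP, which on the same geometries gives -28.1 kcal/mol.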